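`C[Si](C)(C)[N:6]=[N+:3]=[N-:2].N#CC[CH:9]=[CH2:4]>>C[Si](C)(C)[N:6]1[N:3]=[N:2][C@@H:9](CC#N)[CH2:4]1`

`Fc1ccc([N:6]=[N+:3]=[N-:2])cc1.N#CC[CH:9]=[CH2:4]>>N#CC[C@H:9]1[N:2]=[N:3][N:6](c2ccc(F)cc2)[CH2:4]1`

One class holds both reactions shown: taken from left to right as drawn, either one is a 1,3-dipolar cycloaddition of an azide to an alkene.

Both reactions start from one alkene and end in one kind of ring. The left-hand side of each holds two separate molecules. One is an azide, the chain N6, N3, N2, with a positive formal charge on N3 and a negative formal charge on N2. The other is the alkene, whose double bond C4-C9 joins the methylene end C4 to C9, and C9 bears the cyanomethyl group. The right-hand side of each holds a single molecule with a five-membered ring, made up of N6, N3, N2, C9 and C4 in that sequence. For both reactions, the drawing has two new bonds on the right-hand side: N6-C4 forms and N2-C9 forms. C4-C9 drops to a single bond, and N6-N3 drops to a single bond. N3 and N2 carry no formal charge on the right-hand side.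

The one group that is changed stands on N6, an atom whose bonds change. In the trimethylsilyl member it is a trimethylsilyl group, bound to N6 through silicon. In the 4-fluorophenyl member it is a 4-fluorophenyl group, bound to N6 through a ring carbon, with the fluorine at the para position of that ring. On the left-hand side the group sits at the end of the azide chain, and on the right-hand side it sits on the ring atom N6, whose ring neighbours are N3 and C4.

Which member has the lower, that is the more negative, reaction energy is said only for differences above 1.0 kcal/mol; the four numbers rest on the structures optimised at B3LYP-D3(BJ)/def2-SVP; only the level changes; the reaction energies stay electronic and in the gas phase; right-hand side less left-hand side, taken between the separate, relaxed molecules of the two sides: that is either member's reaction energy.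

At B3LYP-D3(BJ)/def2-SVP the trimethylsilyl member shows a reaction energy of -23.4 kcal/mol, the 4-fluorophenyl member one of -28.9 kcal/mol: a difference of 5.5 kcal/mol, and the 4-fluorophenyl member lies lower.

The reaction energies at B3LYP-D3(BJ)/def2-TZVP are -16.2 kcal/mol (the trimethylsilyl member) and -22.6 kcal/mol (the 4-fluorophenyl member): a difference of 6.4 kcal/mol, and the 4-fluorophenyl member lies lower.

The difference, the 4-fluorophenyl member's reaction energy less the trimethylsilyl member's, is itself a reaction energy: that of a formal exchange, the 4-fluorophenyl member's reaction run forwards and the trimethylsilyl member's run backwards.

From B3LYP-D3(BJ)/def2-SVP to B3LYP-D3(BJ)/def2-TZVP, +7.2 kcal/mol is the shift of the trimethylsilyl member's reaction energy and +6.3 kcal/mol that of the 4-fluorophenyl member's; that takes the difference from -5.5 kcal/mol to -6.4 kcal/mol: a change of 0.9 kcal/mol.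

The count for this class covers 837 pairs built from 758 reactions: the median sizes are 6.8 kcal/mol for the shift of a reaction energy and 0.5 kcal/mol for the change of a difference; in eight pairs out of ten the change stays at 1.0 kcal/mol or less; a lower member can be named at B3LYP-D3(BJ)/def2-SVP in 574 pairs: at B3LYP-D3(BJ)/def2-TZVP the same member is lower in 490, the other in 1, and the call is too close in 83; this pair was itself counted for the class.

If a pair is a new one of this class, take the difference at B3LYP-D3(BJ)/def2-TZVP to be its value at B3LYP-D3(BJ)/def2-SVP: within 1.0 kcal/mol of that value eight times out of ten; in 490 of the 574 ranked pairs the lower member stays the same; single reaction energies are shifted at least twice as much, 6.8 kcal/mol against 0.5 kcal/mol in the median; agreement between the two settings is counted; the accuracy of either level is a separate matter.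

Held against that rule, this pair's difference changes by 0.9 kcal/mol, within the rule's 1.0 kcal/mol; at B3LYP-D3(BJ)/def2-SVP as at B3LYP-D3(BJ)/def2-TZVP, the lower reaction energy belongs to the 4-fluorophenyl member.

How often such an estimate holds was counted on some computed cases of the class; for further cases it may hold less often.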